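Let us start with what stands on the board. On the left we have `FC(F)[CH2:6][OH:9]`, where C6 carries O9 with H9 on that oxygen, and H6, and next to C6 stands a carbon with two fluorines. Beside it sits `C[C:3](CC(F)(F)F)=[O:4]`, where C3 is double-bonded to O4 and also carries a methyl group and a methylene that leads on to a trifluoromethyl group. The whole step reads `FC(F)[CH2:6][OH:9].C[C:3](CC(F)(F)F)=[O:4]>>FC(F)[CH:6]=[O:9].C[C@H:3](CC(F)(F)F)[OH:4]`.

As drawn, from left to right, this step is an uncatalysed transfer of two hydrogens from an alcohol to a carbonyl group.

Reading across the arrow, H6-C6 breaks and H6-C3 forms. In the same step O9-H9 breaks and H9-O4 forms. C6-O9 rises to a double bond, and C3-O4 drops to a single bond.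

What did a forecaster make of this from the structures alone? The forecaster pictured both hydrogens moving through one cyclic arrangement. The forecaster reasoned that a transfer with no metal to bind the two oxygens would be costly. It thought the hydride-like passage between two carbons would be intrinsically costly too. On the energy of the exchange, the forecaster argued that turning a primary alcohol into an aldehyde at the expense of a ketone should be uphill, since ketones should be the more stabilized carbonyls. The forecaster judged that the two fluorines would destabilize the new aldehyde carbonyl. It reasoned that the trifluoromethyl group should mildly destabilize the ketone and partly offset that effect. The forecaster concluded that the step would end uphill.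

Now we need energies, and we fix their convention: what follows is electronic energy at ωB97M-V/def2-TZVP on geometries from B3LYP-D3(BJ)/def2-SVP in the gas phase, with each barrier counted from the separated molecules, wherever nothing else is named.

How high is the climb? Here the calculation arrives at a 33.7 kcal/mol barrier in electronic energy above the separated molecules at ωB97M-V/def2-TZVP//B3LYP-D3(BJ)/def2-SVP in the gas phase.

The blind forecast of 45.0 kcal/mol for the barrier in electronic energy above the separated molecules at ωB97M-V/def2-TZVP//B3LYP-D3(BJ)/def2-SVP in the gas phase turned out 11.3 kcal/mol too high.

What happens to this one saddle point when we change the method and leave the atoms where they are? Level after level on the same structures (the saddle point and the minima on both sides, from B3LYP-D3(BJ)/def2-SVP), the barrier in electronic energy above the separated molecules in the gas phase reads 23.2 kcal/mol at B3LYP-D3(BJ)/def2-SVP, 27.5 kcal/mol at PBE0-D3(BJ)/def2-TZVP, 26.9 kcal/mol at ωB97X-D/def2-SVP and 33.7 kcal/mol at ωB97M-V/def2-TZVP.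

We can also write each shift against the level that supplied the geometry. With B3LYP-D3(BJ)/def2-SVP as the reference, PBE0-D3(BJ)/def2-TZVP//B3LYP-D3(BJ)/def2-SVP gives a barrier, counted from the separated molecules, that is 4.3 kcal/mol higher, in electronic energy in the gas phase. Beside it goes a second entry: with B3LYP-D3(BJ)/def2-SVP as the reference, ωB97X-D/def2-SVP//B3LYP-D3(BJ)/def2-SVP gives a barrier, counted from the separated molecules, that is 3.7 kcal/mol higher, in electronic energy in the gas phase.

Last on this part of the board come the continuum media. Going from the gas phase to a conductor-like polarizable continuum model of toluene at B3LYP-D3(BJ)/def2-SVP, in electronic energy, raises the barrier, counted from the separated molecules, by 1.5 kcal/mol, and going from the gas phase to the SMD (solvation model based on density) continuum model of toluene at B3LYP-D3(BJ)/def2-SVP, in electronic energy, raises the barrier, counted from the separated molecules, by 1.3 kcal/mol. With the second medium the entries read differently: going from the gas phase to a conductor-like polarizable continuum model of acetonitrile at B3LYP-D3(BJ)/def2-SVP, in electronic energy, raises the barrier, counted from the separated molecules, by 2.6 kcal/mol, and going from the gas phase to the SMD (solvation model based on density) continuum model of acetonitrile at B3LYP-D3(BJ)/def2-SVP, in electronic energy, raises the barrier, counted from the separated molecules, by 1.9 kcal/mol.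

Where does the step lead?

The calculation finds a reaction energy of 12.3 kcal/mol in electronic energy between the minima at the two ends of the path at ωB97M-V/def2-TZVP//B3LYP-D3(BJ)/def2-SVP in the gas phase.

We also note a reaction energy of 13.6 kcal/mol in electronic energy between the minima at the two ends of the path at B3LYP-D3(BJ)/def2-SVP in the gas phase.

The separated molecules show a reaction energy of 10.1 kcal/mol in electronic energy between the separate, relaxed molecules of the two sides at ωB97M-V/def2-TZVP//B3LYP-D3(BJ)/def2-SVP in the gas phase.

The blind forecast of 6.0 kcal/mol for the reaction energy in electronic energy between the separate, relaxed molecules of the two sides at ωB97M-V/def2-TZVP//B3LYP-D3(BJ)/def2-SVP in the gas phase turned out 4.1 kcal/mol too low.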